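`C[C:7]#[N+:3][S-:2].COC[C:4](c1ncco1)=[O:1]`

The reactant nitrile sulfide is a chain of four heavy atoms: a methyl group sits on C7, C7 is triply bonded to N3, and N3 is bonded to S2. As drawn, N3 carries the formal positive charge and S2 the formal negative charge, and the two new bonds of the step start from C7 and S2, the neighbours of N3. The other reactant is a ketone. Its carbonyl carbon C4 is double-bonded to O1 and carries two groups: a methoxymethyl group, whose methylene carbon stands next to C4, and an oxazole ring, attached through the ring carbon that lies between the ring nitrogen and the ring oxygen. The oxazole ring has five members. The step, with labels on the reacting atoms, is `C[C:7]#[N+:3][S-:2].COC[C:4](c1ncco1)=[O:1]>>COC[C@@:4]1(c2ncco2)[C:7](C)=[N:3][S:2][O:1]1`. As drawn, from left to right, this step is a 1,3-dipolar cycloaddition of a nitrile sulfide to a carbonyl group. This way round is computed here as a rival to the other one; whether partners of these two kinds take it in an experiment is not said here.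

The product holds a new five-membered ring with one sulfur, one nitrogen, one oxygen and two carbons. Two bonds form, C7-C4 and S2-O1. The ring runs from C4 through C7, N3 and S2 to O1, and O1 closes back onto C4. C4-O1 drops to a single bond. C7-N3 is drawn triple in the reactant and double in the product. C4 keeps the methoxymethyl group and the oxazole ring, and C7 keeps its methyl group.

How the energy and the bonds run between the two ends is a matter for the calculation. What follows is electronic energy at B3LYP-D3(BJ)/def2-SVP in the gas phase wherever nothing else is named, with each barrier counted from the complex of the two partners. By bond order is meant the Wiberg bond order in the IAO basis. The atoms to look at are C7 and C4 on one side, S2 and O1 on the other. 1% into the stretch of the path in which the bonds change, the electronic energy at B3LYP-D3(BJ)/def2-SVP in the gas phase stands at 10.4 kcal/mol above the complex of the two partners; C7-C4 is 2.67 Å long (bond order 0.05), S2-O1 is 2.78 Å long (0.05).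

Where does the transition state lie? The transition state comes at 52% of the stretch of the path in which the bonds change. Judged by how far the bond changes have come at the transition state, 41% on average (under 40% early, over 60% late), the transition state is central; the per cent of the stretch says where it lies on the way, which is another measure. The path runs in one stage.

How high is that transition state? It comes out as a barrier of 21.5 kcal/mol in electronic energy above the complex of the two partners at B3LYP-D3(BJ)/def2-SVP in the gas phase. Beside it stands a barrier of 24.2 kcal/mol in electronic energy above the complex of the two partners at ωB97M-V/def2-TZVP//B3LYP-D3(BJ)/def2-SVP in the gas phase.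

The same pairs of atoms, C7 with C4 and S2 with O1, are the ones to read at the transition state. 52% into the stretch of the path in which the bonds change, the electronic energy at B3LYP-D3(BJ)/def2-SVP in the gas phase stands at 21.5 kcal/mol above the complex of the two partners; C7-C4 is 1.99 Å long (bond order 0.43), S2-O1 is 2.38 Å long (0.30).

The point at 52% of that stretch is not the path's end: its energy stands 24.5 kcal/mol above the minimum at the product end of the path. The calculation gives a reaction energy in electronic energy between the minima at the two ends of the path at B3LYP-D3(BJ)/def2-SVP in the gas phase that comes to -3.0 kcal/mol. On the same geometries the more reliable ωB97M-V/def2-TZVP gives this step a reaction energy of -15.4 kcal/mol.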